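What does this furan become in this step, and what happens to its barrier between two kinds of calculation?

Start with the drawing, `C[c:9]1[c:7](O)o[cH:2][c:6]1O>>C[C:9]1=[C:6](O)[CH:2]2O[C:7]21O`: the five-membered ring holds one oxygen, C7 beside that oxygen bears a hydroxyl group, C2 on the oxygen's other side bears a hydrogen, C6 next to C2 bears a second hydroxyl group, and C9, between C6 and C7, bears the methyl group. This step is classed by the bonds that change in it: a carbon-carbon bond forms, an aromatic carbon-carbon bond becomes a double bond, two aromatic carbon-carbon bonds become single bonds and two aromatic carbon-oxygen bonds become single bonds; the other members are steps that start from one molecule, taken from a public data set and computed anew, that share this pattern. The sorting looks at the changing bonds and at which of them share an atom, at nothing beyond in the molecule; the members hold up to 10 non-hydrogen atoms.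

C7 and C2 are the two carbons bound to the ring oxygen, and the step joins them across that oxygen: C7-C2 forms. C7-C9 drops to a single bond, C6-C2 drops to a single bond, and C6-C9 rises to a double bond. The product is an isomer of the furan with two new rings that share C7-C2: a three-membered ring of C7, C2 and the oxygen, and a four-membered ring of C7, C2, C6 and C9. C7 is now a saturated carbon bearing two oxygens, its hydroxyl oxygen and the ring oxygen, and C2 is a saturated carbon bearing hydrogen and that same ring oxygen. C6 and C9 carry the one double bond, with the hydroxyl group on C6 and the methyl group on C9.

On geometries from B3LYP-D3(BJ)/def2-SVP throughout: electronic energies in the gas phase, with barriers from the minimum at the reactant end of the path. -2.6 kcal/mol: by so much this step's barrier moves from B3LYP-D3(BJ)/def2-SVP, 83.6 kcal/mol, to ωB97M-V/def2-TZVP, 81.0 kcal/mol. The class's own record, 61 steps computed alike: a median move of -2.3 kcal/mol, eight of ten from -3.2 kcal/mol to -1.2 kcal/mol: this step lies inside that span. Take the barrier at B3LYP-D3(BJ)/def2-SVP of a next step computed alike and add the median of its class; the barrier at ωB97M-V/def2-TZVP should lie within 1.1 kcal/mol of that: in the class itself that held for eight of ten or more of the steps. Left as it stands, this step's 83.6 kcal/mol at B3LYP-D3(BJ)/def2-SVP lies 2.6 kcal/mol from its barrier at ωB97M-V/def2-TZVP; with the median added the sum reads 81.3 kcal/mol and misses by 0.3 kcal/mol: within the allowance. This step is one of the 61 steps counted.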